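Look at what sits on the two atoms that will react, and read it straight from the drawing. In `COc1cccc[n:1]1`, N1 is the ring nitrogen of a six-membered ring, and the ring carbon next to it carries a methoxy group. In `[Cl:4][CH:2]1CCC1`, C2 is a carbon of a four-membered ring, and it bears Cl4 and one hydrogen. What do these two partners do to each other? Here is the reaction as drawn: `COc1cccc[n:1]1.C1C[CH:2]([Cl:4])C1>>COc1cccc[n+:1]1[CH:2]1CCC1.[Cl-:4]`. The step drawn here, read from left to right, is a Menshutkin-type alkylation of an azine at nitrogen by an alkyl halide. N1-C2 forms and C2-Cl4 breaks. On the right side N1 carries a formal positive charge and Cl4 stands as chloride.

Now, what would you say from these structures alone? Let me give you the thinking of a forecaster who had no calculation in hand. The forecaster reasoned that the two bond changes were coupled through C2. It expected them to go together along the path. The forecaster thought that the four-membered ring around C2 would push the barrier up. It argued that a secondary carbon and the methoxy group beside N1 would add to that. It judged chloride an adequate leaving group and no better. The forecaster reasoned that an ion pair among the products would put the transition state late. It pictured a single transition state in one continuous stage.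

Now you can follow the calculation along its path, from the reactant end onward. Unless something else is named, an energy here is an electronic energy at B3LYP-D3(BJ)/ma-def2-SVP (with p functions on hydrogen) in a conductor-like polarizable continuum model of acetonitrile, and a barrier is counted from the complex of the two partners; the geometries were optimised in that medium too. Bond orders are Wiberg bond orders in the IAO basis and charges are IAO charges.

Where does the transition state lie? The transition state lies at 43% of the stretch of the path in which the bonds change. Look at N1-C2 and C2-Cl4 there: 43% into the stretch of the path in which the bonds change, the electronic energy at B3LYP-D3(BJ)/ma-def2-SVP (with p functions on hydrogen) in a conductor-like polarizable continuum model of acetonitrile stands at 22.3 kcal/mol above the complex of the two partners; N1-C2 is 2.36 Å long (bond order 0.23), C2-Cl4 is 2.52 Å long (0.36). How far have the bond changes come at that point? The blind forecast that the transition state would be late does not hold: judged by how far the bond changes have come at the transition state, 43% on average (under 40% early, over 60% late), the transition state is central; the per cent of the stretch says where it lies on the way, which is another measure.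

How high is the climb? The calculation gives a barrier in electronic energy above the complex of the two partners at ωB97M-V/def2-TZVP//B3LYP-D3(BJ)/ma-def2-SVP (with p functions on hydrogen) in a conductor-like polarizable continuum model of acetonitrile that comes to 29.9 kcal/mol. Beside it stands a barrier in electronic energy above the complex of the two partners at B3LYP-D3(BJ)/ma-def2-SVP (with p functions on hydrogen) in a conductor-like polarizable continuum model of acetonitrile that comes to 22.3 kcal/mol. The blind forecast of 30.0 kcal/mol for the barrier in electronic energy above the complex of the two partners at B3LYP-D3(BJ)/ma-def2-SVP (with p functions on hydrogen) in a conductor-like polarizable continuum model of acetonitrile came out 7.7 kcal/mol too high.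

Do the two bonds change together or one after the other? The blind forecast that the two bonds would change together along the path does not hold: along the path N1-C2 lags behind C2-Cl4. Bond by bond, C2-Cl4 is half changed at 35% of the stretch of the path in which the bonds change, and N1-C2 is half changed at 63% of that stretch. At the saddle point itself, C2-Cl4 is further along than N1-C2 at the transition state.

And the shape of the whole path? The blind forecast that the path would run in one stage holds: the path has a single stage.

Now return to N1-C2 and C2-Cl4: 99% into the stretch of the path in which the bonds change, the electronic energy at B3LYP-D3(BJ)/ma-def2-SVP (with p functions on hydrogen) in a conductor-like polarizable continuum model of acetonitrile stands at 3.1 kcal/mol below the complex of the two partners; N1-C2 is 1.68 Å long (bond order 0.83), C2-Cl4 is 3.15 Å long (0.02). At 99% of that stretch the path is not yet at its end: the energy there lies 14.0 kcal/mol above the minimum at the product end of the path. For the whole step, the calculation finds a -17.1 kcal/mol reaction energy in electronic energy between the minima at the two ends of the path at B3LYP-D3(BJ)/ma-def2-SVP (with p functions on hydrogen) in a conductor-like polarizable continuum model of acetonitrile. On the same geometries the more reliable ωB97M-V/def2-TZVP gives this step a reaction energy of -9.3 kcal/mol.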